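Both paths start from the same two molecules: `C[C:5]#[CH:8]` and `COC(=O)C[S:2][OH:7]`. I read the alkyne first. Its triple bond joins C5, which carries the methyl group, to C8, the terminal carbon. Now the partner. S2 carries a methylene group bearing the ester group, and it carries O7. O7 carries H7.

Both paths share this much. O7-H7 breaks. H7 moves onto carbon. S2 bonds to carbon and stays bonded to O7, with S2-O7 going from a single to a double bond. The triple bond between C5 and C8 ends as a double bond. The ester group stays as drawn.

The fork is which carbon takes which atom. I write out one way: `C[C:5]#[CH:8].COC(=O)C[S:2][OH:7]>>COC(=O)C[S@@:2]([C:5](C)=[CH2:8])=[O:7]`. Here C8-H7 forms and C5-S2 forms, and the product is `[CH2:8]=[C:5](C)[S@@:2](=[O:7])CC(=O)OC`. C5 holds the methyl group and S2 in that product. Now the other way: `C[C:5]#[CH:8].COC(=O)C[S:2][OH:7]>>COC(=O)C[S@:2](/[CH:8]=[CH:5]/C)=[O:7]`. Here C5-H7 forms and C8-S2 forms, and the product is `C/[CH:5]=[CH:8]/[S@:2](=[O:7])CC(=O)OC`. C5 holds the methyl group and the former H7 in that one, and S2 sits on C8.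

Three things stay open. How far has each new bond come at each transition state? How high is each barrier? Which path has the lower one?

I start with geometry. I want the lengths of the two forming bonds and of the breaking one, then the progress of the new bonds. By bond order is meant the Wiberg bond order in the IAO basis, at B3LYP-D3(BJ)/def2-SVP.

I take sulfur on C5. Its saddle point shows 1.39 Å for C8-H7 and 2.45 Å for C5-S2 and 1.20 Å for O7-H7 at the transition state of the sulfur at more substituted carbon path. C8-H7 has covered 42% of the way to its product bond order, and C5-S2 has covered 40% of the way to its product bond order.

Now sulfur on C8. Its saddle point shows 1.41 Å for C5-H7 and 2.37 Å for C8-S2 and 1.19 Å for O7-H7 at the transition state of the sulfur at less substituted carbon path. C5-H7 has covered 40% of the way to its product bond order, and C8-S2 has covered 44% of the way to its product bond order.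

I have both geometries written down. Now the energies. What follows is electronic energy at ωB97M-V/def2-TZVP on geometries from B3LYP-D3(BJ)/def2-SVP in the gas phase, with each barrier counted from the separated molecules, wherever nothing else is named. Which path has which barrier? Going from the sulfur at more substituted carbon path to the sulfur at less substituted carbon path raises the barrier in electronic energy above the separated molecules at ωB97M-V/def2-TZVP//B3LYP-D3(BJ)/def2-SVP in the gas phase by 4.2 kcal/mol, from 15.6 kcal/mol to 19.8 kcal/mol. I write the verdict down now. The sulfur at more substituted carbon path is favoured over the sulfur at less substituted carbon path, of the paths computed.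

What sets the two saddle points apart? I take the shared bond to begin with. The two paths are about the same in the O7-H7 distance and the share of its change in bond order that O7-H7 has made, all at the transition state. I move on to the balance inside each saddle point. Does O7-H7 keep pace with the new bonds where sulfur goes to C5? O7-H7 and C8-H7 are about equally far along at the transition state of the sulfur at more substituted carbon path, and at the transition state of the sulfur at more substituted carbon path, O7-H7 and C5-S2 are about equally far along. And with the new carbon-hydrogen bond where sulfur goes to C8? At the transition state of the sulfur at less substituted carbon path, O7-H7 and C5-H7 are about equally far along. Where on the path do the saddle points stand? The transition state is central in both paths.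

Now the products. The reaction energy in electronic energy between the separate, relaxed molecules of the two sides at ωB97M-V/def2-TZVP//B3LYP-D3(BJ)/def2-SVP in the gas phase on the sulfur at less substituted carbon path, -26.4 kcal/mol, is higher than that on the sulfur at more substituted carbon path, -27.5 kcal/mol. One comparison remains, on the barriers again. The barrier in electronic energy above the separated molecules at B3LYP-D3(BJ)/def2-SVP in the gas phase on the sulfur at less substituted carbon path, 13.7 kcal/mol, is higher than that on the sulfur at more substituted carbon path, 8.8 kcal/mol.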